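The first reaction is `C=[C:9]=[CH:6]O[C:11](N)=[CH2:16].[H][H]>>C=[CH:9][CH:6]1O[C:11]1(N)[CH3:16]`, and the second reaction is `N[C:5](=[O:8])[CH:1]=[CH2:15].C/[CH:13]=[CH:10]\O>>C[CH:13]1[CH:1]2[C:5](N)([O:8][CH:10]1O)[CH2:15]2`. Which has the higher barrier, in electronic energy and in free energy alike, dihydrogen adding across the allenyl ether or acrylamide adding to the enol, and does the gap between them keep its width from the one kind of energy to the other?

The first reaction starts from an ether, `C=[C:9]=[CH:6]O[C:11](N)=[CH2:16]`, whose oxygen joins two unsaturated carbons. One of these, C6, is the oxygen-bearing end of an allene: it is doubly bonded to the central carbon C9, and C9 is doubly bonded in turn to an unlabelled methylene end. The other, C11, carries an amino group and is doubly bonded to the methylene carbon C16. The partner is dihydrogen, `[H][H]`, with Ha joined to Hb. Comparing the atoms on each side of the arrow gives the changes. C16-Hb forms, C9-Ha forms and Ha-Hb breaks. Between the carbons of the ether, C11-C6 forms. C6-C9 drops to a single bond, and C11-C16 drops to a single bond. The product `C=[CH:9][CH:6]1O[C:11]1(N)[CH3:16]` holds a three-membered ring of C6, C11 and the ether oxygen, an epoxide that was absent at the start. C11 keeps its amino group and now also bears a methyl group, which is C16 with Hb on it. C6 bears a vinyl group, whose inner carbon is C9 with Ha on it. The double bond from C9 to the unlabelled methylene remains as drawn.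

In the second reaction, acrylamide, `N[C:5](=[O:8])[CH:1]=[CH2:15]`, meets the enol `C/[CH:13]=[CH:10]\O`. The amide carbon C5 bears an amino group and the carbonyl oxygen O8, and it is joined to C1, which is doubly bonded to the methylene carbon C15. In the enol, C10 carries the hydroxyl group and is doubly bonded to C13, which carries a methyl group. C13-C1 forms, C5-C15 forms and C10-O8 forms. C1-C15 drops to a single bond, C5-O8 drops to a single bond and C10-C13 drops to a single bond. The product `C[CH:13]1[CH:1]2[C:5](N)([O:8][CH:10]1O)[CH2:15]2` is bicyclic: a five-membered ring of C1, C5, O8, C10 and C13 shares the atoms C1 and C5 with a three-membered carbon ring of C1, C5 and C15. C5 keeps its amino group, and C10 keeps its hydroxyl group beside the new ring oxygen O8. The methyl group remains on C13. None of the three double bonds drawn at the start remains in this product.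

Three bonds form in each reaction, and the reacting atoms of each form a ring of six atoms at the transition state. For the ether and dihydrogen that ring runs through C11, C16, Hb, Ha, C9 and C6, and back to C11. For acrylamide and the enol it runs through C1, C15, C5, O8, C10 and C13, and back to C1. Every link of each ring is a bond that changes. Both products carry a three-membered ring with an amino group on one of its carbons. That ring holds an oxygen in the epoxide and carbon alone in the bicycle. The epoxide keeps a carbon-carbon double bond in its vinyl group, and the bicycle has none. Side by side, in the first reaction a hydrogen is among the atoms whose bonds form or break, in the second reaction none is; both start from two molecules and end as one; the two are paired because their electronic barriers lie within 5.0 kcal/mol, their heavy atoms within three, they share no molecule and are not of one class. In the epoxide, C16, C11, C6 and C9 stand in a stretch of four carbons, and the atoms of dihydrogen end at its two ends, Hb on C16 and Ha on C9.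

Each barrier is counted from the separated molecules; all stand at ωB97M-V/def2-TZVP on geometries from B3LYP-D3(BJ)/def2-SVP in the gas phase. A frequency calculation at B3LYP-D3(BJ)/def2-SVP gives the zero-point and thermal terms; the temperature is 298.15 K. For the first reaction, in kcal/mol: 50.3 in electronic energy, 52.6 with zero-point energy, 50.5 as an enthalpy, 60.4 as a free energy (harmonic, 1 atm), 58.2 as a free energy (low modes after Grimme, 1 M). From electronic energy to free energy, the second reaction's barrier in kcal/mol reads 51.4 (electronic energy), 52.9 (zero-point energy added), 51.6 (enthalpy), 66.7 (free energy, harmonic, 1 atm), 64.9 (free energy, low modes after Grimme, 1 M). From 1 atm to 1 M both free-energy barriers fall by 1.9 kcal/mol at 298.15 K (RT ln 24.46): in each reaction two molecules become one saddle point. Apart from the standard state, the last step moves the first reaction's barrier by -0.3 and the second's by +0.1 kcal/mol: the low modes' treatment after Grimme. The second reaction's barrier is the higher in both: by 1.1 kcal/mol in electronic energy and by 6.7 kcal/mol in free energy (low modes after Grimme, 1 M), a gap wider by 5.6 kcal/mol. Step by step, the first reaction's barrier less the second's changes by +0.8 with zero-point energy, by -0.8 on the way to enthalpy, by -5.2 on the way to free energy and by -0.4 kcal/mol in the last step; a plus raises the first reaction's barrier against the second's. Of the four steps the step to free energy moves the gap most; in 42 of every 100 pairs of this kind (a hydrogen at the changing bonds in one reaction alone; both from two molecules to one) chosen as this one is, computed alike, in which one step leads at all, the same step leads; the parts of the step to free energy and of zero-point energy have opposite signs. From enthalpy to free energy (harmonic, 1 atm) the second reaction's barrier shifts by +15.1 and the first reaction's by +9.9 kcal/mol; 5.2 kcal/mol lies between the two steps, and the higher one is the second reaction's. The first reaction's step from enthalpy to free energy (harmonic, 1 atm), +9.9 kcal/mol, by its parts: +8.3 from translation, +1.0 from rotation, +0.6 kcal/mol from vibrations. The second reaction's step from enthalpy to free energy (harmonic, 1 atm), +15.1 kcal/mol, by its parts: +10.8 from translation, +6.1 from rotation, -1.8 kcal/mol from vibrations. The gap between the two steps comes from the motion of whole molecules (translation and rotation), 7.6 kcal/mol; 2.4 kcal/mol of it is taken back by the vibrations; the larger of the two differences comes from the motion of whole molecules in 82 of 100 pairs of this kind in which this step leads. In this pair the two zero-point steps stand the other way round; in 67 of 100 pairs of this kind the zero-point step is the lower where a hydrogen is among the atoms whose bonds form or break; this share is counted over all pairs of the kind, and asks only which zero-point step is the lower.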